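`CC[C:1]#[N+:9][N-:5]C.C=[C:8]=[CH2:7]`

Student: When these two molecules join into a ring, what happens at the transition state, and how high is the climb?

Begin with the ring of reacting atoms. Five of them take part: C1, N9 and N5 in one molecule, C8 and C7 in the other. To name the molecules, partner A is `CC[C:1]#[N+:9][N-:5]C`, which bears C1, N5 and N9, and partner B is `C=[C:8]=[CH2:7]`, which bears C7 and C8. In partner A the three reacting atoms lie in a row. C1 carries an ethyl group and is drawn with a triple bond to N9, which has a formal positive charge. N5 carries a methyl group and a formal negative charge. Partner B is a chain of three carbons with two double bonds that share the middle carbon, C8. C7 is one of its methylene ends. The other methylene end stays outside the ring as a double bond on C8 in the product `C=C1CC(CC)=NN1C`.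

Now read off what has to change. C1-C7 forms and N5-C8 forms, and these two new bonds close the ring. C1-N9 drops to a double bond. C7-C8 drops to a single bond.

How close have the two partners come at the saddle point? The optimised structure has C1-C7 at 2.38 Å and N5-C8 at 2.39 Å at the transition state. For scale, the finished ring shows a C1-C7 distance of 1.52 Å at the product end of the path and an N5-C8 distance of 1.39 Å.

How much bonding is there at those distances? A word on terms: the bond orders are of Wiberg's kind, in the IAO basis and the charges are IAO charges, at B3LYP-D3(BJ)/def2-SVP. By that count, the bond order of C1-C7 at the transition state, 0.23, and that of N5-C8, 0.21, are about the same. Within partner B, the calculation finds a C7-C8 bond order of 1.72 at the transition state. As for where this point lies between the two ends, the saddle point is early, and along the path the bonds change in one stage.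

Which partner hands electrons to the other? Look at the frontier orbitals: the gap from the HOMO of partner A to the LUMO of partner B at B3LYP-D3(BJ)/def2-SVP, 5.9 eV, is smaller than the gap from the HOMO of partner B to the LUMO of partner A at B3LYP-D3(BJ)/def2-SVP, 7.1 eV. The charges point the same way, because partner A has given up 0.07 e of charge at the transition state.

Only now does the height of the climb come in. For the energies, what follows is electronic energy at PBE0-D3(BJ)/def2-TZVP on geometries from B3LYP-D3(BJ)/def2-SVP in the gas phase wherever nothing else is named, with each barrier counted from the complex of the two partners. The step has a barrier in electronic energy above the complex of the two partners at PBE0-D3(BJ)/def2-TZVP//B3LYP-D3(BJ)/def2-SVP in the gas phase that comes to 9.8 kcal/mol. Where does it end? Closing the ring comes with a reaction energy of -84.1 kcal/mol in electronic energy between the minima at the two ends of the path at PBE0-D3(BJ)/def2-TZVP//B3LYP-D3(BJ)/def2-SVP in the gas phase.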